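Study notes, one step: `C(c1ccc2[n+]([O-])c(C#N)c(N[C:1](=[O:9])[O:2][C:5]([CH3:7])(C)C)[n+](c2c1)[O-])#N>>[C:5](C)(=[CH2:7])C.[O-][n+]1c2cc(ccc2[n+](c(C#N)c1N[C:1](=[O:2])[OH:9])[O-])C#N`. The forecaster thought at once of a tight ion pair at the saddle point, with a tert-butyl cation handing a proton to the oxygen of a carbamate anion.

In kind, the step is a loss of isobutene from a tert-butyl carbamate.

Reading the drawing for myself: in the reactant, C5 carries three methyl groups and O2. One of those methyl carbons is C7, and H7 sits on it. O2 links C5 to C1, and O9 is the carbonyl oxygen on C1. C1 also bears the carbamate nitrogen, which is attached to a fused ring system with two cyano groups and two cationic ring nitrogens, each bearing an anionic oxygen. O9-H7 forms, while C5-O2 and C7-H7 break. In the drawn products, C5-C7 becomes double, O2-C1 turns into a double bond and C1-O9 turns into a single bond.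

On the height of the barrier, the forecaster reasoned that the tertiary center would support the positive charge well. It argued that the ring would stabilise the negative charge developing on the carbamate unit. That unit should then be a better leaving group, and the barrier should come down. The forecaster also expected O9 to be less basic, which should work against this effect. The forecaster judged that the leaving-group effect would win modestly. It expected a barrier somewhat below that of a plain tert-butyl carbamate.

On the geometry, the forecaster pictured H7 roughly in mid-flight between C7 and O9. It reasoned that a methyl hydrogen on a cation-like carbon should be quite acidic. A carboxylate-like oxygen should be a fair base. The forecaster assumed that the cation-like fragment would give up the proton only after substantial C5-O2 cleavage. It also thought the ring would weaken the acceptor. The forecaster concluded that H7 would stay slightly closer to C7 than to O9.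

Now the calculation.

OrbMol v2 (a neural network potential) provided the structures and energies. The potential imitates ωB97M-V with def2-TZVPD. A small network taught on related steps at the potential's target DFT level corrected the electronic energies. Barriers start from the minimum at the start of the path, in gas-phase electronic energy.

For this step the computation yields a barrier of 37.9 kcal/mol. The blind guess of 36.0 kcal/mol for the barrier came out 1.9 kcal/mol too low. The step also carries a reaction energy that comes to 12.9 kcal/mol from start to end of the path, where the products stay together as one complex. One initial conformer lies behind the barrier.

Next, the geometry, beginning with the carbon-oxygen bond that breaks. The reactant has C5-O2 of length 1.48 Å in the path's first minimum, and the saddle point has C5-O2 of length 2.38 Å at the saddle point. GFN2-xTB gave the Wiberg bond orders. The transition state shows a bond order of 0.10 for C5-O2. The two carbon-oxygen bonds on C1 appear there as a bond order of 1.40 for C1-O9 and a bond order of 1.54 for O2-C1. The carbon pair of the alkene has a bond order of 1.37 for C5-C7.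

Now H7, seen from the carbon side. The reactant has a C7-H7 distance of 1.09 Å at the reactant end. The saddle point has a bond order of 0.58 for C7-H7 in the transition structure and a C7-H7 distance of 1.21 Å at the saddle. The forecast of 1.28 Å for C7-H7 turned out 0.07 Å too long.

Last, H7 seen from the oxygen side. The product has O9-H7 of length 0.99 Å at the product end. The transition state has a bond order of 0.22 for O9-H7 at the transition state and an O9-H7 distance of 1.49 Å at the transition state. The guess of 1.36 Å for O9-H7 was 0.13 Å too short. The electronic energies include no zero-point energy, while a hydrogen moves in this step.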